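`C/[C:3](C1OCCO1)=[S+:2]\[O-:9].COC(=O)[CH:6]=[CH2:4]>>COC(=O)[C@H:6]1[O:9][S:2][C@:3](C)(C2OCCO2)[CH2:4]1`

`C/[C:3](CC#N)=[S+:2]\[O-:9].COC(=O)[CH:6]=[CH2:4]>>COC(=O)[C@H:6]1[O:9][S:2][C@:3](C)(CC#N)[CH2:4]1`

One class holds both reactions shown: taken from left to right as drawn, either one is a 1,3-dipolar cycloaddition of a sulfine (a thiocarbonyl oxide) to an alkene.

One group separates the two structures: the substituent on C3, a 1,3-dioxolan-2-yl group in the 1,3-dioxolan-2-yl member and a cyanomethyl group in the cyanomethyl member. On the left-hand side of each reaction stand two molecules. One is the sulfine, with C3 double-bonded to S2, S2 joined to O9, a formal plus charge on S2 and a formal minus charge on O9; C3 also carries a methyl group and the changed group. The other is the same alkene in both members, with C4 as its methylene end and C6 as the carbon that holds the methyl ester group. On the right-hand side stands one uncharged molecule, with a ring of five atoms: O9, S2, C3, C4 and C6. It has two bonds that the left-hand side lacks: C3-C4 and O9-C6. C3-S2 drops to a single bond, C4-C6 drops to a single bond, and the formal charges are gone. The changed group stands on C3 on both sides, directly on an atom whose bonds change. In the 1,3-dioxolan-2-yl member, the ring carbon between the group's two oxygens is the atom bonded to C3, and those oxygens stand one bond further off. In the cyanomethyl member, a methylene carbon is bonded to C3, and the cyano group stands one bond further off.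

The four reaction energies are electronic energies, computed at B3LYP-D3(BJ)/def2-SVP; right-hand side less left-hand side, taken between the separate, relaxed molecules of the two sides: that is either member's reaction energy; reactants and products keep their gas-phase structures, and the solvent model is applied to these in a single-point calculation; which member has the lower, that is the more negative, reaction energy is said only for differences above 1.0 kcal/mol. The 1,3-dioxolan-2-yl member has a reaction energy of -41.9 kcal/mol in the gas phase, the cyanomethyl member one of -36.9 kcal/mol; the difference comes to 5.0 kcal/mol, and the lower value belongs to the 1,3-dioxolan-2-yl member. For the reaction energy in a conductor-like polarizable continuum model of acetonitrile the calculation returns -38.5 kcal/mol for the 1,3-dioxolan-2-yl member and -34.6 kcal/mol for the cyanomethyl member; the difference comes to 3.9 kcal/mol, and the lower value belongs to the 1,3-dioxolan-2-yl member. The cyanomethyl member's reaction energy less the 1,3-dioxolan-2-yl member's equals the energy of an exchange on paper, in which the cyanomethyl member's reaction runs forwards and the 1,3-dioxolan-2-yl member's backwards. From the gas phase to the conductor-like model of acetonitrile, +3.4 kcal/mol is the shift of the 1,3-dioxolan-2-yl member's reaction energy and +2.3 kcal/mol that of the cyanomethyl member's: the difference goes from +5.0 kcal/mol to +3.9 kcal/mol, a change of 1.1 kcal/mol. The count for this class covers 480 pairs built from 376 reactions: a reaction energy shifts by 3.4 kcal/mol in the median, a difference by 0.6 kcal/mol (sizes only); eight in ten differences change by 1.1 kcal/mol at most; for the 374 pairs that can be ranked in the gas phase, the ranking in the conductor-like model of acetonitrile is the same in 338, reversed in none and too close to call in 36; this pair is part of that count. On a further pair from this class, take the difference as it stands in the gas phase and use that value in the conductor-like model of acetonitrile: eight pairs out of ten stay within 1.1 kcal/mol; in 338 of the 374 ranked pairs the lower member stays the same; for a single reaction energy the median shift is 3.4 kcal/mol, two times the difference's 0.6 kcal/mol or more; the 1.1 kcal/mol reflects how the differences scatter, not how accurate the continuum model is. Carried over unchanged, this pair's difference would be off by 1.1 kcal/mol, within the 1.1 kcal/mol allowed; the 1,3-dioxolan-2-yl member stays the lower member, in the gas phase and in the conductor-like model of acetonitrile.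

How often such an estimate holds was counted on some computed cases of the class; for further cases it may hold less often.

A basis as small as def2-SVP describes oxidised sulfur poorly. The gas-phase reaction energies are better taken from ωB97M-V/def2-TZVP, which on the same geometries gives -34.5 kcal/mol for the 1,3-dioxolan-2-yl member and -30.5 kcal/mol for the cyanomethyl member.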